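Which bonds change in this step, atom by atom, and what does the product look like?

Let us take it slowly, from the drawing: `C[C:2](=[CH2:6])[C:1](C)=[CH2:3].CC[C:9](C)=[S:4]>>CC[C@:9]1(C)[CH2:6][C:2](C)=[C:1](C)[CH2:3][S:4]1`. The step drawn here, read from left to right, is a hetero-Diels-Alder reaction of a diene with a thiocarbonyl compound.

Start with the groups on and next to the reacting atoms. The diene is a chain of four carbons in the order C6, C2, C1, C3, with double bonds at C6-C2 and C1-C3 and a single bond at C2-C1. Its two ends, C6 and C3, are methylene ends that carry only hydrogens. Each inner carbon, C2 and C1, carries one methyl group. In the thiocarbonyl compound, C9 carries a methyl group and an ethyl group and is double-bonded to the sulfur atom S4, which carries no further group.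

The right-hand side is a single molecule, a six-membered ring of five carbons and one sulfur. Two bonds form: C6-C9 joins one methylene end to the thiocarbonyl carbon, and C3-S4 joins the other methylene end to sulfur. C9-S4 drops to a single bond. C6-C2 and C1-C3 each drop to a single bond, and C2-C1 rises to a double bond. C9 now bears four different groups and is drawn as a stereocentre with one configuration.

By reaction energy is meant the difference between the separate, relaxed molecules of the two sides; the energies are electronic, in the gas phase; the geometries come from B3LYP-D3(BJ)/def2-SVP and stay the same at both levels.

This step's reaction energy is -36.5 kcal/mol at B3LYP-D3(BJ)/def2-SVP and -37.4 kcal/mol at ωB97M-V/def2-TZVP; that is a shift of -0.9 kcal/mol.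

Over 160 counted steps of this class, the shift has its median at -3.8 kcal/mol; -5.9 kcal/mol to -1.6 kcal/mol holds eight of ten; among those counted, this step lies over that span.

On a further step of the class, take 3.8 kcal/mol off the value at B3LYP-D3(BJ)/def2-SVP, and the result estimates that step's reaction energy at ωB97M-V/def2-TZVP, with a margin of 2.2 kcal/mol (how far that span reaches from its median); that margin is on the change of level alone; the margin, 2.2 kcal/mol, is more than half of the median's 3.8 kcal/mol: the rule tells which way the reaction energy shifts rather than by how much.

On this step: -36.5 kcal/mol less 3.8 kcal/mol gives -40.3 kcal/mol; the value computed at ωB97M-V/def2-TZVP is -37.4 kcal/mol; the two values lie 2.9 kcal/mol apart, outside the margin; taken over unchanged, the value at B3LYP-D3(BJ)/def2-SVP would lie 0.9 kcal/mol from the one at ωB97M-V/def2-TZVP: closer than the rule's estimate.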